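Question: what path does the reaction `FC(F)[CH2:5][OH:6].C/[N:3]=[CH:2]/c1cc(F)cc(F)c1>>FC(F)[CH:5]=[O:6].C[NH:3][CH2:2]c1cc(F)cc(F)c1` take, and how high is its barrier?

Answer: in the alcohol `[OH:6][CH2:5]C(F)F`, C5 carries H5 and the difluoromethyl group, and O6 carries H6. In the imine `C/[N:3]=[CH:2]/c1cc(F)cc(F)c1`, C2 carries H and a phenyl ring with two fluorines, while N3 carries the methyl group. C2 and N3 are joined by a double bond, C5 and O6 by a single bond. As drawn, H5-C2 and H6-N3 form, while H5-C5 and O6-H6 break; C5-O6 rises to a double bond and C2-N3 drops to a single bond. As drawn, from left to right, this step is an uncatalysed transfer of two hydrogens from an alcohol to an imine.

The forecaster reasoned from the structures alone that the difluoromethyl group would make C5 a reluctant source of hydride. It reasoned that a neutral transfer with a poor donor and no catalyst should be costly. The forecaster judged the proton shift the easy motion and the hydride shift the costly one. It expected the proton to run ahead of the hydride and the path to run in two stages. The transition state should then come late, with the hydride transfer well along. It also expected H5 to leave C5 ahead of its arrival at C2.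

For the climb, unless something else is named, an energy here is an electronic energy at B3LYP-D3(BJ)/def2-SVP in the gas phase and a barrier is counted from the complex of the two partners. By bond order is meant the Wiberg bond order in the IAO basis. The atoms to watch are H5 and H6. Each of them sits in two of the four bonds that form or break. 1% into the stretch of the path in which the bonds change, the electronic energy at B3LYP-D3(BJ)/def2-SVP in the gas phase stands at 17.3 kcal/mol above the complex of the two partners; H5-C2 is 1.87 Å long (bond order 0.05), H6-N3 is 1.57 Å long (0.18), H5-C5 is 1.10 Å long (0.88), O6-H6 is 1.00 Å long (0.70).

Where does the transition state lie? 43% of the stretch of the path in which the bonds change lies before the transition state. The blind forecast that the transition state would be late does not hold: the four forming and breaking bonds have made 58% of their change in bond order at the transition state, on average: by that measure (under 40% early, over 60% late) it is central; where it lies on the way, in per cent of the stretch, is another measure.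

How high is that saddle? The calculation gives a barrier that comes to 39.8 kcal/mol above the complex of the two partners, in electronic energy at ωB97M-V/def2-TZVP//B3LYP-D3(BJ)/def2-SVP in the gas phase. Beside it stands a barrier that comes to 34.6 kcal/mol above the complex of the two partners, in electronic energy at B3LYP-D3(BJ)/def2-SVP in the gas phase. The blind forecast of 36.0 kcal/mol for the barrier in electronic energy above the complex of the two partners at B3LYP-D3(BJ)/def2-SVP in the gas phase came out 1.4 kcal/mol too high, which counts as a hit.

Do the four bonds change together or one after the other? Along the path H6-N3 changes before H5-C2, and along the path O6-H6 changes before H5-C5. For the two bonds of H5, the blind forecast that H5-C5 would change before H5-C2 along the path stays open: the calculation does not settle it. The forecast that the path would run in two stages does not hold: the path runs in one stage.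

On the far side of the saddle, the bond to watch is H5-C2. 77% into the stretch of the path in which the bonds change, the electronic energy at B3LYP-D3(BJ)/def2-SVP in the gas phase stands at 22.9 kcal/mol above the complex of the two partners; H5-C2 is 1.14 Å long (bond order 0.80), H6-N3 is 1.02 Å long (0.85), H5-C5 is 1.80 Å long (0.10), O6-H6 is 1.81 Å long (0.05). The path goes on beyond the point at 77% of that stretch: the energy there is still 10.3 kcal/mol above the minimum at the product end of the path. The calculation finds a reaction energy of 12.6 kcal/mol between the minima at the two ends of the path, in electronic energy at B3LYP-D3(BJ)/def2-SVP in the gas phase.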